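`CC(C)(C)[C@H:4]1[CH2:5][CH2:3][C:8]1=O`

Each member is a cyclobutanone whose ring runs from C8 through C4, C5 and C3 back to C8, with the ketone oxygen on C8 and one group on C4, the ring carbon next to the carbonyl. The tert-butyl member `CC(C)(C)[C@H:4]1[CH2:5][CH2:3][C:8]1=O` has there a carbon with three methyl groups, and the dimethylcarbamoyl member `CN(C)C(=O)[C@@H:4]1[CH2:5][CH2:3][C:8]1=O` has the carbonyl carbon of an amide. The trifluoromethoxy member `O=[C:8]1[CH2:3][CH2:5][C@@H:4]1OC(F)(F)F` binds C4 to an oxygen that leads on to a trifluoromethyl group, and the fluoro member `O=[C:8]1[CH2:3][CH2:5][C@@H:4]1F` binds C4 directly to fluorine. By the atom bound to C4 the members fall into two pairs: carbon for the tert-butyl and dimethylcarbamoyl groups, oxygen or fluorine for the other two. C5 and C3 are plain methylene carbons in all four, and in the dimethylcarbamoyl member C4 stands between two carbonyl carbons.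

The reaction is the same throughout, as drawn for the tert-butyl member in `CC(C)(C)[C@H:4]1[CH2:5][CH2:3][C:8]1=O>>CC(C)(C)[CH:4]=[CH2:5].O=[C:8]=[CH2:3]`. C3-C5 breaks, C4-C8 breaks, C3-C8 rises to a double bond and C5-C4 rises to a double bond. The products are the ketene `C=C=O` and an alkene that keeps the varied group on C4, such as `C=CC(=O)N(C)C` from the dimethylcarbamoyl member.

The forecaster reasoned that the group on C4 would set the barrier. The forecaster thought that the carbonyl of the dimethylcarbamoyl group would conjugate with the developing p orbital on C4 and that this conjugation would build continuously into the product. The forecaster reasoned that the tert-butyl group could not conjugate but that a large group on so small a ring would gain relief as C4 flattened toward an alkene carbon. The forecaster thought that the alkyl group would also help a radical-like C4. The oxygen of the trifluoromethoxy group should donate a lone pair into the forming alkene, but the forecaster reasoned that the trifluoromethyl part would drain that donation. The small fluoro group should offer no relief, and the forecaster judged that its strongly withdrawing character would favour the closed ketone over the open transition state. The forecaster expected that the barriers would rise in the order dimethylcarbamoyl, tert-butyl, trifluoromethoxy, fluoro.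

Barriers are counted from the reactant at its lowest located minimum; unless something else is named they are given in electronic energy, in the gas phase, at ωB97M-V/def2-TZVP//B3LYP-D3(BJ)/def2-SVP. As to the four barriers, the blind forecast that the barriers would rise in the order the dimethylcarbamoyl member, the tert-butyl member, the trifluoromethoxy member and the fluoro member does not hold: in rising order of the barrier in electronic energy above the reactant at its lowest located minimum at ωB97M-V/def2-TZVP//B3LYP-D3(BJ)/def2-SVP in the gas phase: the dimethylcarbamoyl member, 54.2 kcal/mol; the trifluoromethoxy member, 56.9 kcal/mol, and the fluoro member, 57.0 kcal/mol, about the same; the tert-butyl member, 58.2 kcal/mol. The four ring openings span a range of 4.0 kcal/mol between the lowest and the highest value of the barrier in electronic energy above the reactant at its lowest located minimum at ωB97M-V/def2-TZVP//B3LYP-D3(BJ)/def2-SVP in the gas phase in the series.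

One quantity to set beside the barriers is the energy of the whole change, from the ring to its two separate molecules. In rising order of the reaction energy in electronic energy between the separate, relaxed molecules of the two sides at ωB97M-V/def2-TZVP//B3LYP-D3(BJ)/def2-SVP in the gas phase: the fluoro member, 23.3 kcal/mol, and the trifluoromethoxy member, 23.8 kcal/mol, about the same; the tert-butyl member, 27.6 kcal/mol; the dimethylcarbamoyl member, 29.2 kcal/mol. Does the reaction energy go along with the barrier here? Among the four members, in three of the five pairs that differ in both, the lower barrier in electronic energy above the reactant at its lowest located minimum at ωB97M-V/def2-TZVP//B3LYP-D3(BJ)/def2-SVP in the gas phase goes with the higher reaction energy between the separate, relaxed molecules of the two sides, in the other two with the lower: the two do not go one way together. The next questions concern the transition state itself.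

The bond orders are of Wiberg's kind, in the IAO basis and the charges are IAO charges, at B3LYP-D3(BJ)/def2-SVP. The transition state is central in all four members. How far have the two breaking bonds come in each member? On average the two breaking bonds stand at 52% of their change in bond order at the transition state of the tert-butyl member, and on average the two breaking bonds stand at 56% of their change in bond order at the transition state of the dimethylcarbamoyl member. On average the two breaking bonds stand at 52% of their change in bond order at the transition state of the trifluoromethoxy member, and on average the two breaking bonds stand at 50% of their change in bond order at the transition state of the fluoro member. Which of the two stands further on? At the transition state of the tert-butyl member, C4-C8 is less advanced than C3-C5, and at the transition state of the dimethylcarbamoyl member, C3-C5 is further along than C4-C8. C3-C5 is further along than C4-C8 at the transition state of the trifluoromethoxy member, and C3-C5 is further along than C4-C8 at the transition state of the fluoro member. How evenly do the bonds change? The ring openings show a synchronicity of 0.70 at the transition state of the tert-butyl member and a synchronicity of 0.79 at the transition state of the dimethylcarbamoyl member. The other two show a synchronicity of 0.74 at the transition state of the trifluoromethoxy member and a synchronicity of 0.71 at the transition state of the fluoro member.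

C4-C8 has the varied group at one end. How long is it at the saddle point? In rising order of the length of C4-C8 at the transition state: the fluoro member, 1.75 Å, and the tert-butyl member, 1.76 Å, and the trifluoromethoxy member, 1.78 Å, about the same; the dimethylcarbamoyl member, 1.83 Å.

The ketene end of the ring is the next place to look. There C3 and C8 carry a charge of -0.39 e on C3 at the transition state of the tert-butyl member and a charge of 0.33 e on C8. Beside these stand a charge of -0.40 e on C3 at the transition state of the dimethylcarbamoyl member and a charge of 0.35 e on C8. Then come a charge of -0.38 e on C3 at the transition state of the trifluoromethoxy member and a charge of 0.33 e on C8, and finally a charge of -0.38 e on C3 at the transition state of the fluoro member and a charge of 0.33 e on C8.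

The alkene end of the ring holds the atom that bears the group. In rising order of the charge on C4 at the transition state: the dimethylcarbamoyl member, -0.21 e; the tert-butyl member, -0.13 e; the trifluoromethoxy member, 0.02 e; the fluoro member, 0.14 e. Does the charge on C4 go along with the barrier here? Among the four members, in three of the five pairs that differ in both, the lower barrier in electronic energy above the reactant at its lowest located minimum at ωB97M-V/def2-TZVP//B3LYP-D3(BJ)/def2-SVP in the gas phase goes with the more negative charge on C4 at the transition state, in the other two with the more positive: the two do not go one way together. C5, the ring neighbour of C4, comes next. This methylene carbon carries a charge of -0.16 e on C5 at the transition state of the tert-butyl member and a charge of -0.14 e on C5 at the transition state of the dimethylcarbamoyl member. The remaining pair shows a charge of -0.19 e on C5 at the transition state of the trifluoromethoxy member and a charge of -0.20 e on C5 at the transition state of the fluoro member. Does the charge on C5 go along with the barrier here? Among the four members, in two of the four pairs that differ in both, the lower barrier in electronic energy above the reactant at its lowest located minimum at ωB97M-V/def2-TZVP//B3LYP-D3(BJ)/def2-SVP in the gas phase goes with the more negative charge on C5 at the transition state, in the other two with the less negative: the two do not go one way together; in one further pair the barrier differs though that charge does not.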